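Take a look at the two partners as drawn, `CC[CH:1]=[C:5]=O` and `COC(=O)OC[CH:4]=[O:6]`. In the ketene, C1 carries an ethyl group and a hydrogen, and it is double-bonded to C5, which also holds a doubly bonded oxygen. In the aldehyde, C4 is double-bonded to O6 and carries a hydrogen and a methylene group, and that methylene is joined through oxygen to a methyl carbonate group. What must happen to reach `CC[C@@H:1]1[C:5](=O)[O:6][C@@H:4]1COC(=O)OC`? C1-C4 forms and C5-O6 forms. C1-C5 drops to a single bond, and C4-O6 drops to a single bond. The product is drawn with a four-membered ring that holds one oxygen.

Now you can put the questions. How high is the barrier on the way there? When somebody quotes you that barrier, what exactly are they quoting? Does the number move with the level of theory, and does it move with the medium?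

Let us fix our terms: the level is ωB97M-V/def2-TZVP//B3LYP-D3(BJ)/def2-SVP in the gas phase and the energies are given in electronic energy, unless something else is named; a barrier is counted from the separated molecules. For this step, the calculation gives a barrier in electronic energy above the separated molecules at ωB97M-V/def2-TZVP//B3LYP-D3(BJ)/def2-SVP in the gas phase that comes to 21.9 kcal/mol.

How does that number stand beside the other levels? The barrier in electronic energy above the separated molecules in the gas phase, always with the saddle point and the minima on both sides as optimised at B3LYP-D3(BJ)/def2-SVP, comes to 18.1 kcal/mol at B3LYP-D3(BJ)/def2-SVP, 21.3 kcal/mol at B3LYP-D3(BJ)/def2-TZVP, 21.7 kcal/mol at ωB97X-D/def2-SVP and 21.9 kcal/mol at ωB97M-V/def2-TZVP.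

What does each move away from the geometry's own level do, taken on its own? Here is one move: going from B3LYP-D3(BJ)/def2-SVP to B3LYP-D3(BJ)/def2-TZVP//B3LYP-D3(BJ)/def2-SVP, in electronic energy in the gas phase, raises the barrier, counted from the separated molecules, by 3.2 kcal/mol. Here is another: going from B3LYP-D3(BJ)/def2-SVP to ωB97X-D/def2-SVP//B3LYP-D3(BJ)/def2-SVP, in electronic energy in the gas phase, raises the barrier, counted from the separated molecules, by 3.6 kcal/mol.

And the surroundings? The calculation treats two solvents, each with two continuum models. Take the first solvent: going from the gas phase to a conductor-like polarizable continuum model of toluene at B3LYP-D3(BJ)/def2-SVP, in electronic energy, raises the barrier, counted from the separated molecules, by 1.2 kcal/mol. Swap the model: going from the gas phase to the SMD (solvation model based on density) continuum model of toluene at B3LYP-D3(BJ)/def2-SVP, in electronic energy, raises the barrier, counted from the separated molecules, by 1.6 kcal/mol. Now the second solvent: going from the gas phase to a conductor-like polarizable continuum model of acetonitrile at B3LYP-D3(BJ)/def2-SVP, in electronic energy, raises the barrier, counted from the separated molecules, by 2.2 kcal/mol. And with its other model, going from the gas phase to the SMD (solvation model based on density) continuum model of acetonitrile at B3LYP-D3(BJ)/def2-SVP, in electronic energy, raises the barrier, counted from the separated molecules, by 2.4 kcal/mol.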